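`Cl/[CH:4]=[CH:8]/[CH:2]=[CH2:5].O=C[C:6](F)=[CH2:3]`

Notes to self. C5-C3 and C4-C6 have to be made, in `Cl/[CH:4]=[CH:8]/[CH:2]=[CH2:5].O=C[C:6](F)=[CH2:3]>>O=C[C@@:6]1(F)[C@H:4](Cl)[CH:8]=[CH:2][CH2:5][CH2:3]1`. As drawn, from left to right, this step is a Diels-Alder reaction. Nothing is drawn as breaking outright. C4-C8 drops to a single bond, C5-C2 drops to a single bond, C3-C6 drops to a single bond, and C2-C8 rises to a double bond. C4 carries the chlorine; C6 carries the fluorine and the formyl group. Reading round the drawn product, C6, C4, C8, C2, C5 and C3 close a six-membered ring, with C8 and C2 sharing its one double bond. The saddle point in the calculation is exo, with formyl as the reference group, and s-cis, and its reacting atoms form a ring of six atoms.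

What I want pinned down: how high does that saddle point stand above the starting molecules, and what does "the barrier" mean when one saddle point can be quoted as several numbers, all correct? How does the number change when the energy method changes on the same geometries? What does the surrounding medium do to it? And where does the step land?

The setting, unless another is named: electronic energy, ωB97M-V/def2-TZVP//B3LYP-D3(BJ)/def2-SVP, the gas phase, with a barrier measured from the separated molecules. The step has a barrier of 18.2 kcal/mol at ωB97M-V/def2-TZVP//B3LYP-D3(BJ)/def2-SVP in the gas phase, in electronic energy, above the separated molecules.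

Now the other methods, one saddle point throughout. The barrier in electronic energy above the separated molecules in the gas phase, always with the saddle point and the minima on both sides as optimised at B3LYP-D3(BJ)/def2-SVP, comes to 10.1 kcal/mol at B3LYP-D3(BJ)/def2-SVP, 8.5 kcal/mol at PBE0-D3(BJ)/def2-SVP, 15.1 kcal/mol at ωB97X-D/def2-SVP, 18.2 kcal/mol at ωB97X-D/def2-TZVP and 18.2 kcal/mol at ωB97M-V/def2-TZVP. Each one is worth keeping as a shift against the method that made the geometries. For the first comparison, from B3LYP-D3(BJ)/def2-SVP to PBE0-D3(BJ)/def2-SVP//B3LYP-D3(BJ)/def2-SVP the barrier, counted from the separated molecules, falls by 1.6 kcal/mol; both barriers are in electronic energy in the gas phase. For the second, from B3LYP-D3(BJ)/def2-SVP to ωB97X-D/def2-SVP//B3LYP-D3(BJ)/def2-SVP the barrier, counted from the separated molecules, rises by 5.0 kcal/mol; both barriers are in electronic energy in the gas phase. And for the third, from B3LYP-D3(BJ)/def2-SVP to ωB97X-D/def2-TZVP//B3LYP-D3(BJ)/def2-SVP the barrier, counted from the separated molecules, rises by 8.1 kcal/mol; both barriers are in electronic energy in the gas phase.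

Last, the surroundings, four settings to note. To begin with, at B3LYP-D3(BJ)/def2-SVP, in electronic energy, a conductor-like polarizable continuum model of acetonitrile in place of the gas phase moves the barrier, counted from the separated molecules, by 0.6 kcal/mol: the two values count as about the same. For the second setting, at B3LYP-D3(BJ)/def2-SVP, in electronic energy, the SMD (solvation model based on density) continuum model of acetonitrile in place of the gas phase lowers the barrier, counted from the separated molecules, by 1.4 kcal/mol. For the third, at B3LYP-D3(BJ)/def2-SVP, in electronic energy, a conductor-like polarizable continuum model of toluene in place of the gas phase moves the barrier, counted from the separated molecules, by 0.2 kcal/mol: the two values count as about the same. And for the fourth, at B3LYP-D3(BJ)/def2-SVP, in electronic energy, the SMD (solvation model based on density) continuum model of toluene in place of the gas phase moves the barrier, counted from the separated molecules, by 0.8 kcal/mol: the two values count as about the same.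

Where does the path end? The step has a reaction energy of -45.5 kcal/mol at ωB97M-V/def2-TZVP//B3LYP-D3(BJ)/def2-SVP in the gas phase, in electronic energy, between the minima at the two ends of the path. The same two minima show a reaction energy of -41.5 kcal/mol at B3LYP-D3(BJ)/def2-SVP in the gas phase, in electronic energy, between the minima at the two ends of the path.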